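The first reaction is `C/N=C(C)/[O+:2]=[C-:12]\[CH3:3]>>C/N=C(\C)[O:2][CH:12]=[CH2:3]`, and the second reaction is `[NH2+]=[C:7]1[O:1][N-:6][CH2:9][CH2:5]1>>N[C:7]([O:1][N:6]=[CH2:9])=[CH2:5]`.

The first reaction starts from a molecule of seven heavy atoms with no ring: five carbons, one nitrogen and one oxygen. At its centre stands a carbon that carries a methyl group, a double bond to a nitrogen and a single bond to O2. That nitrogen carries a methyl group of its own. O2 leads on to C12 by a double bond, and the drawing puts a formal plus charge on O2 and a formal minus charge on C12. C12 has one further neighbour, C3, which is a methyl carbon with H3 among its three hydrogens. So C12 starts with two neighbours and bears no hydrogen.

Four bonds change, and they all lie at the open end of the molecule. C3-H3 breaks and C12-H3 forms, so H3 moves from C3 to the neighbouring C12. C12-O2 drops to a single bond and C12-C3 rises to a double bond. Three of the four bonds meet at C12, and two of them meet at C3.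

What stands at the end that was absent at the start is a vinyl group on O2. C3 is now a methylene end with two hydrogens, C12 has three neighbours, namely O2, C3 and the former H3, and both formal charges are gone. The carbon-nitrogen double bond, the two methyl groups at the nitrogen end and the single bond from the central carbon to O2 appear unchanged on both sides. At the transition state C3, C12 and H3 form a ring of three atoms, and C12-O2 lies outside that ring.

All barriers here stand at ωB97M-V/def2-TZVP on geometries from B3LYP-D3(BJ)/def2-SVP in the gas phase; each barrier is counted from the minimum at the reactant end of the path. A frequency calculation at B3LYP-D3(BJ)/def2-SVP gives the zero-point and thermal terms; the temperature is 298.15 K. Three methyl groups carry the nine bonds to hydrogen of the reactant, and the product carries nine as well, with one of them now on C12. The barrier of the first reaction, kind by kind, in kcal/mol: 20.8 (electronic energy), 18.8 (with zero-point energy), 18.6 (enthalpy), 18.6 (free energy, harmonic, 1 atm), 18.9 (free energy, low modes after Grimme, 1 M).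

The second reaction starts from a ring. Counting round it gives five atoms: C7, O1, N6, C9 and C5, with C5 bonded back to C7. The ring holds three carbons, one oxygen and one nitrogen, and a further nitrogen stands outside the ring on C7. That outer nitrogen is joined to C7 by a double bond, bears two hydrogens and carries a formal plus charge. N6 carries a formal minus charge and sits directly beside O1. C9 and C5 are both methylene groups, bonded to each other.

Here too four bonds change, and they line up along the ring and on to the outer nitrogen. C9-C5 breaks, so the ring opens. C9-N6 rises to a double bond and C7-C5 rises to a double bond. The bond from C7 to the outer nitrogen completes the line and drops to a single bond, while C7-O1 stands as a single bond in both drawings. No bond forms in the drawing, and the oxygen-nitrogen bond of the ring stays as it was.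

At the end stands an open chain. C5 is a methylene end on C7, O1 links C7 to N6, and C9 is a methylene end on N6. The outer nitrogen has become a neutral amino group on C7, and both formal charges are gone. C7 keeps O1, C5 and the amino nitrogen as its neighbours. Every hydrogen stays on the atom that held it at the start, with six bonds to hydrogen in the reactant and six in the product. The second reaction's barrier in kcal/mol: electronic energy 16.6; with zero-point energy 15.7; enthalpy 15.3; free energy (harmonic, 1 atm) 16.0; free energy (low modes after Grimme, 1 M) 16.0.

Each of the two drawings holds one molecule at each end of the arrow. From 1 atm to 1 M neither free-energy barrier moves: in each reaction one species becomes one saddle point. Apart from the standard state, the last step moves the first reaction's barrier by +0.3 and the second's by 0.0 kcal/mol: the low modes' treatment after Grimme.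

Read side by side, the drawings share several features. Both reactants carry a pair of formal charges, a plus and a minus, and both products are drawn neutral. Both products are open chains with a methylene end on a carbon that also carries oxygen: that carbon bears a hydrogen in the first reaction and an amino group in the second. The drawings part elsewhere. The second reaction holds an oxygen-nitrogen bond at both ends, and its heavy atoms are three carbons, two nitrogens and one oxygen. The first reaction starts from an open molecule and the second from a ring of five atoms. The first reaction moves one hydrogen from carbon to carbon and leaves its heavy atoms joined in the same order; the second reaction cuts a carbon-carbon bond and leaves every hydrogen in place.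

Side by side, one or more of the bonds that form or break in the first reaction end at a hydrogen atom, in the second reaction none does; both start from one molecule and end as one; the two are paired because their electronic barriers lie within 5.0 kcal/mol, their heavy atoms within three, they share no molecule and are not of one class. In electronic energy the first reaction's barrier is the higher by 4.2 kcal/mol, in free energy (low modes after Grimme, 1 M) by 2.9 kcal/mol: the gap has shrunk by 1.3 kcal/mol. Zero-point energy gives -1.1, the step to enthalpy +0.2, the step to free energy -0.7 and the last step +0.3 kcal/mol to the first reaction's barrier less the second's: in sum -1.3 kcal/mol, from +4.2 kcal/mol in electronic energy to +2.9 kcal/mol in free energy (low modes after Grimme, 1 M); a plus raises the first reaction's barrier against the second's. The largest of the four parts is that of zero-point energy; that step leads in 74 of every 100 pairs of this kind (a hydrogen at the changing bonds in one reaction alone; both from one molecule to one) drawn as this one is, computed alike, in which one step leads at all. Adding zero-point energy moves the first reaction's barrier by -2.0 and the second reaction's by -0.9 kcal/mol: the first reaction's step is the lower by 1.1 kcal/mol.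

C3-H3 sits in the methyl group on C12, at the open end of the chain, and it breaks in the hydrogen shift. In the calculation, above 2,500 cm-1 the first reaction has nine modes in the reactant and eight at the saddle point, the second six and six; in both the first count equals the number of bonds to hydrogen atoms; in the first reaction one bond to hydrogen breaks, C3-H3, and one such mode is missing at the saddle point; in the second reaction none breaks and none is missing. Split between the stretches of the bonds to hydrogen and everything else, the modes above 2,500 cm-1 move the first reaction's barrier by -4.2 and the second's by +0.6 kcal/mol: the first reaction's part is the lower by 4.8 kcal/mol; all other modes together move the first's by +2.2 and the second's by -1.5 kcal/mol.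

For the hydrogen shift and the ring opening, as in 79 of 100 pairs of this kind, the reaction with a hydrogen among the atoms whose bonds form or break has the lower zero-point step; this share is counted over all pairs of the kind, and asks only which zero-point step is the lower. Stretches of bonds to hydrogen make up the modes above 2,500 cm-1; the first reaction's saddle point has one such stretch fewer than the reactant, that of the bond to hydrogen that breaks, and that stretch's zero-point energy comes off the barrier; the modes above 2,500 cm-1 put 4.8 kcal/mol between the two zero-point steps, and all other modes together take back 3.7 kcal/mol of it.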